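`C[C:4]#[CH:9].COc1cccc([S:7][OH:3])c1`

The bonds to be made are C9-H3 and C4-S7, and the bond to be broken is O3-H3, in `C[C:4]#[CH:9].COc1cccc([S:7][OH:3])c1>>COc1cccc([S@:7]([C:4](C)=[CH2:9])=[O:3])c1`. Five atoms take part: S7, O3, H3, C9 and C4. H3 leaves O3 and ends on C9, the terminal carbon of the alkyne, while S7 ends bonded to C4, the carbon that bears the methyl group. The C9-C4 triple bond of the alkyne is drawn as a double bond in the product, and the S7-O3 bond goes from single to double. O3 stays on S7, and so does the aryl ring with its methoxy group. As drawn, from left to right, this step is a syn addition of a sulfenic acid to an alkyne over five centres, giving the vinyl sulfoxide.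

The saddle point and the minima on both sides were optimised at B3LYP-D3(BJ)/def2-SVP, the level of the geometry; each other level below is a single point on those geometries. How high is the barrier at the level of the geometry? What number does each other level give for the same structures, and what reaction energy stands beside it? Unless the sentence names something else, read every energy as electronic energy at B3LYP-D3(BJ)/def2-SVP in the gas phase and every barrier as measured from the separated molecules. For the geometry's own level, the calculation gives a 6.4 kcal/mol barrier above the separated molecules, in electronic energy at B3LYP-D3(BJ)/def2-SVP in the gas phase. The two ends of the step are separated by a -25.3 kcal/mol reaction energy between the separate, relaxed molecules of the two sides, in electronic energy at B3LYP-D3(BJ)/def2-SVP in the gas phase.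

What barrier comes out when only the basis set is changed? The step then has a 7.8 kcal/mol barrier above the separated molecules, in electronic energy at B3LYP-D3(BJ)/def2-TZVP//B3LYP-D3(BJ)/def2-SVP in the gas phase. Set against B3LYP-D3(BJ)/def2-SVP, B3LYP-D3(BJ)/def2-TZVP//B3LYP-D3(BJ)/def2-SVP raises the barrier, counted from the separated molecules, by 1.4 kcal/mol; both barriers are in electronic energy in the gas phase. Across the step lies a -31.5 kcal/mol reaction energy between the separate, relaxed molecules of the two sides, in electronic energy at B3LYP-D3(BJ)/def2-TZVP//B3LYP-D3(BJ)/def2-SVP in the gas phase.

A third level of the same family is the next to ask about. Its single point yields a 12.4 kcal/mol barrier above the separated molecules, in electronic energy at B3LYP/6-31G(d)//B3LYP-D3(BJ)/def2-SVP in the gas phase. Set against B3LYP-D3(BJ)/def2-SVP, B3LYP/6-31G(d)//B3LYP-D3(BJ)/def2-SVP raises the barrier, counted from the separated molecules, by 6.0 kcal/mol; both barriers are in electronic energy in the gas phase. The two ends of the step are here separated by a -24.1 kcal/mol reaction energy between the separate, relaxed molecules of the two sides, in electronic energy at B3LYP/6-31G(d)//B3LYP-D3(BJ)/def2-SVP in the gas phase.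

The next question concerns a second functional on the original basis set. The saddle point then comes out with a 4.3 kcal/mol barrier above the separated molecules, in electronic energy at PBE0-D3(BJ)/def2-SVP//B3LYP-D3(BJ)/def2-SVP in the gas phase. Set against B3LYP-D3(BJ)/def2-SVP, PBE0-D3(BJ)/def2-SVP//B3LYP-D3(BJ)/def2-SVP lowers the barrier, counted from the separated molecules, by 2.1 kcal/mol; both barriers are in electronic energy in the gas phase. Across the step the calculation has a -29.5 kcal/mol reaction energy between the separate, relaxed molecules of the two sides, in electronic energy at PBE0-D3(BJ)/def2-SVP//B3LYP-D3(BJ)/def2-SVP in the gas phase.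

A third functional remains, taken with two basis sets. On the original basis set the step has an 11.7 kcal/mol barrier above the separated molecules, in electronic energy at ωB97X-D/def2-SVP//B3LYP-D3(BJ)/def2-SVP in the gas phase. Set against B3LYP-D3(BJ)/def2-SVP, ωB97X-D/def2-SVP//B3LYP-D3(BJ)/def2-SVP raises the barrier, counted from the separated molecules, by 5.3 kcal/mol; both barriers are in electronic energy in the gas phase. Between the two ends lies a -24.3 kcal/mol reaction energy between the separate, relaxed molecules of the two sides, in electronic energy at ωB97X-D/def2-SVP//B3LYP-D3(BJ)/def2-SVP in the gas phase. What does the remaining basis set give with this functional? The answer for the saddle point is a 14.9 kcal/mol barrier above the separated molecules, in electronic energy at ωB97X-D/6-311+G(d,p)//B3LYP-D3(BJ)/def2-SVP in the gas phase. Set against B3LYP-D3(BJ)/def2-SVP, ωB97X-D/6-311+G(d,p)//B3LYP-D3(BJ)/def2-SVP raises the barrier, counted from the separated molecules, by 8.5 kcal/mol; both barriers are in electronic energy in the gas phase. The two ends of the step are separated in this last case by a -23.4 kcal/mol reaction energy between the separate, relaxed molecules of the two sides, in electronic energy at ωB97X-D/6-311+G(d,p)//B3LYP-D3(BJ)/def2-SVP in the gas phase.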